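`O=c1o[cH:4][cH:3][cH:6][c:1]1F.[CH:5]#[CH:2]>>O=C1O[C@H:4]2[CH:3]=[CH:6][C@:1]1(F)[CH:5]=[CH:2]2`

`O=c1o[cH:4][cH:3][cH:6][c:1]1F.CC(C)(C)[C:5]#[CH:2]>>CC(C)(C)[C:5]1=[CH:2][C@@H:4]2OC(=O)[C@@:1]1(F)[CH:6]=[CH:3]2`

Each of the two reactions drawn here, read from left to right, is a Diels-Alder reaction of a 2-pyrone with an alkyne.

One change between the two: C5 of the alkyne carries a hydrogen in the hydrogen member and a tert-butyl group in the tert-butyl member. That group sits directly on a reacting atom: C5 is one end of a new bond. Everything else is common to the two. The diene partner is a pyrone, a six-membered ring of five carbons and one oxygen, with a carbonyl group on the carbon next to the ring oxygen. Fluorine stands on C1, the other neighbour of that carbonyl carbon; C4, with its hydrogen, is bonded to the ring oxygen. The diene carbons run C1, C6, C3, C4. The alkyne partner is acetylene in the hydrogen member and a terminal alkyne in the tert-butyl member, with a hydrogen on C2 in each. Two bonds form, C1-C5 and C4-C2, and no bond breaks. C5-C2, triple in the alkyne, is a double bond in the product. In the ring, C1-C6 and C3-C4 drop to a single bond and C6-C3 rises to a double bond. Each product is bicyclic: C1 and C4 are the bridgeheads, linked by three two-atom bridges, namely the ester unit, C6-C3 and C5-C2. Fluorine remains on C1, and in the tert-butyl member's product the tert-butyl group stands on the alkene carbon C5, bonded to C1.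

For either member a barrier is the height above the separated molecules; the barriers are given in electronic energy, all of them at B3LYP-D3(BJ)/def2-SVP; gaps of 1.0 kcal/mol or less are left uncalled; the geometries come from the gas phase for both media.

For the hydrogen member the barrier in the gas phase is 17.4 kcal/mol, for the tert-butyl member it is 16.1 kcal/mol: the tert-butyl member has the lower barrier, by 1.3 kcal/mol.

In a conductor-like polarizable continuum model of toluene one finds a barrier of 18.1 kcal/mol for the hydrogen member and of 16.8 kcal/mol for the tert-butyl member: the tert-butyl member has the lower barrier, by 1.3 kcal/mol.

With the change of medium the hydrogen member's barrier moves by +0.7 kcal/mol and the tert-butyl member's by +0.7 kcal/mol: taken as the tert-butyl member's barrier less the hydrogen member's, the gap is -1.3 kcal/mol before the change and after, the same to the tenth.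

With 533 pairs of 315 reactions of this class counted, the same change of medium moves a barrier by 0.7 kcal/mol in the median and a pair's gap by 0.2 kcal/mol, sizes without sign; eight of ten gaps move by 0.5 kcal/mol or less; among the 344 pairs with a called gap in the gas phase the order is the same in the conductor-like model of toluene for 320, the other way round for none and too close to call for 24; this pair is among those counted.

As for a further pair of this class, what the gap is in the gas phase serves as the estimate in the conductor-like model of toluene, and eight of ten stay within 0.5 kcal/mol of that; the barriers themselves move at least twice as far: 0.7 kcal/mol in the median against 0.2 kcal/mol; the 0.5 kcal/mol comes from the spread of the gaps' moves and says nothing of the error of the continuum model.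

The gap of this pair moves by 0.0 kcal/mol, which lies within the 0.5 kcal/mol that covers eight cases of ten; the tert-butyl member has the lower barrier in the gas phase and in the conductor-like model of toluene alike: the order holds.

How often such an estimate holds was counted on some computed cases of the class; for further cases it may hold less often.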